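`NC[C:1]#[N:2].C[O:8][CH2:3]C`

What can be read off the drawings before any number is asked for? In both reactions the ether `C[CH2:3][O:8]C` meets a nitrile, and the reacting atoms are C1 and N2 of the cyano group, O8 of the ether and its methylene carbon C3. The one group that varies sits directly on C1, an atom that gains a bond. In `[N:2]#[C:1]CN` it is an aminomethyl group, in `C#C[C:1]#[N:2]` an ethynyl group. Between reactant and product, O8-C1 forms, C3-N2 forms and C3-O8 breaks, and the four reacting atoms make a ring of four at the saddle point. The product is one molecule, `CC/N=C(/CN)OC` or `C#C/C(=N/CC)OC`.

What would a reader with only these drawings say? The forecaster reasoned that the attack of O8 on C1 should matter most for the barrier. It reasoned that a conjugating ethynyl group would pull density from C1 and could spread the charge building at the saddle point. The aminomethyl group was expected to offer no such conjugation. The forecaster thought that a less basic N2 would cost the ethynyl member something, but that this cost should weigh less than the help at C1.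

What must be fixed before an energy means anything? On the convention: the level is B3LYP-D3/TZVP in the gas phase and the energies are given in electronic energy, unless something else is named; a barrier is counted from the separate reactants, each as the data set optimised it on its own. The energies are the RGD1 data set's own, at B3LYP-D3/TZVP; the set assigned each saddle point to its reaction with a trained classifier and reports no path followed from any of them at a DFT level; bond orders and charges are ours, at B3LYP-D3(BJ)/def2-SVP on the data set's geometries. Now the two barriers can be set side by side: the barrier in electronic energy at B3LYP-D3/TZVP in the gas phase (above the separate reactants, each as the data set optimised it on its own) of the aminomethyl member and that of the ethynyl member lie 0.3 kcal/mol apart, which counts as about the same. On which member has the advantage: the blind forecast that the ethynyl member would have the lower barrier does not hold: the barrier in electronic energy at B3LYP-D3/TZVP in the gas phase (above the separate reactants, each as the data set optimised it on its own) for the ethynyl member, 72.3 kcal/mol, and that for the aminomethyl member, 72.6 kcal/mol, are about the same.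

What does the saddle point of each member show? One definition is needed here: by bond order is meant the Wiberg bond order in the IAO basis, at B3LYP-D3(BJ)/def2-SVP on the data set's geometries. The varied group stands on C1. The bond to ask about next is O8-C1, set against its partner at the nitrogen. For the aminomethyl member, O8-C1 is further along than C3-N2 at the transition state of the aminomethyl member. For the ethynyl member, at the transition state of the ethynyl member, C3-N2 is less advanced than O8-C1. On the position of the saddle point between the two sides: the transition state is central in both members. What remains is the energy of the product side. The calculation gives a reaction energy for the aminomethyl member of -9.2 kcal/mol in electronic energy at B3LYP-D3/TZVP in the gas phase (between the molecules of the two sides, each as the data set optimised it on its own). Beside it the calculation gives a reaction energy for the ethynyl member of -8.4 kcal/mol in electronic energy at B3LYP-D3/TZVP in the gas phase (between the molecules of the two sides, each as the data set optimised it on its own). Set side by side, the reaction energy in electronic energy at B3LYP-D3/TZVP in the gas phase (between the molecules of the two sides, each as the data set optimised it on its own) for the ethynyl member, -8.4 kcal/mol, and that for the aminomethyl member, -9.2 kcal/mol, are about the same.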